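Begin at the reactant end of the path and trust nothing that the drawing does not show. The reaction as drawn is `C[Si](C)(C)Oc1ccc(-[c:4]2[n:7][n:5][n:8](C)[n:9]2)o1>>C[Si](C)(C)Oc1ccc([C:4]#[N+:9][N-:8]C)o1.[N:5]#[N:7]`. As drawn, from left to right, this step is a loss of dinitrogen from a 2,5-disubstituted tetrazole to a nitrile imine.

Check the reactant atom by atom. It holds a five-membered ring of four nitrogens and one carbon. Which atom is that carbon? It is C4, and it carries the furan ring. Which atoms does C4 touch inside the ring? N7 on one side and N9 on the other. From N7 the ring runs through N5 to N8 and returns to N9. Where is the methyl group? On N8, the drawing says, and on no other atom. The furan holds a trimethylsilyloxy group on its other carbon next to the ring oxygen.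

Now compare the two sides of the reaction. Two bonds of the ring break: C4-N7 and N8-N5. N5 and N7 leave as dinitrogen, joined by a triple bond. What remains on the furan is an open chain: C4 joined to N9 by a triple bond, N9 joined to N8, a formal positive charge on N9, a formal negative charge on N8, and the methyl group on N8.

That much is bookkeeping. Energies and bond orders have to come from the calculation, and their terms come next. The level is B3LYP-D3(BJ)/def2-SVP in the gas phase and the energies are given in electronic energy, unless something else is named; a barrier is counted from the minimum at the reactant end of the path. The charges are IAO charges and the bond orders are of Wiberg's kind, in the IAO basis.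

How long are C4-N7 and N8-N5 close to the start of the stretch, and at what cost? At 2% of the stretch of the path in which the bonds change the electronic energy at B3LYP-D3(BJ)/def2-SVP in the gas phase is 10.4 kcal/mol above the minimum at the reactant end of the path, with C4-N7 at 1.38 Å (bond order 1.25), N8-N5 at 1.43 Å (1.18).

Where does the transition state lie? The transition state comes at 51% of the stretch of the path in which the bonds change.

Judged by the bonds themselves, how far along is that point? Judged by how far the bond changes have come at the transition state, 65% on average (under 40% early, over 60% late), the transition state is late; the per cent of the stretch says where it lies on the way, which is another measure.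

And what do C4-N7 and N8-N5 look like at the transition state? At 51% of the stretch of the path in which the bonds change the electronic energy at B3LYP-D3(BJ)/def2-SVP in the gas phase is 42.9 kcal/mol above the minimum at the reactant end of the path, with C4-N7 at 1.80 Å (bond order 0.55), N8-N5 at 2.06 Å (0.39).

At 51% of that stretch the path is not yet at its end: the energy there lies 22.3 kcal/mol above the minimum at the product end of the path. The calculation finds a reaction energy of 20.6 kcal/mol in electronic energy between the minima at the two ends of the path at B3LYP-D3(BJ)/def2-SVP in the gas phase.

How high is the barrier? The calculation gives a 42.9 kcal/mol barrier in electronic energy above the minimum at the reactant end of the path at B3LYP-D3(BJ)/def2-SVP in the gas phase. Beside it stands a 50.1 kcal/mol barrier in electronic energy above the minimum at the reactant end of the path at ωB97M-V/def2-TZVP//B3LYP-D3(BJ)/def2-SVP in the gas phase.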